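When `C=C/C=C/OC` meets `C=C(C)[N+](=O)[O-]`, how much does the barrier depend on which alkene carbon bonds to the carbon carrying the methoxy group, and how much on endo against exo?

Labels help here. The diene, `CO/[CH:5]=[CH:7]/[CH:9]=[CH2:3]`, carries the methoxy group on C5, and its four-carbon chain runs C5, C7, C9, C3, ending in a methylene at C3. The alkene, `C[C:2]([N+](=O)[O-])=[CH2:1]`, has a methylene end at C1, while C2 holds the methyl group and the nitro group.

Both ends of the diene need a partner, and there are two ways to pair them. The ortho pairing, drawn for its exo path, is `CO/[CH:5]=[CH:7]/[CH:9]=[CH2:3].C[C:2]([N+](=O)[O-])=[CH2:1]>>CO[C@H:5]1[CH:7]=[CH:9][CH2:3][CH2:1][C@:2]1(C)[N+](=O)[O-]`: C3-C1 forms and C5-C2 forms, and the methoxy carbon and the nitro carbon end up bonded to each other. The meta pairing, drawn for its exo path, is `CO/[CH:5]=[CH:7]/[CH:9]=[CH2:3].C[C:2]([N+](=O)[O-])=[CH2:1]>>CO[C@H:5]1[CH:7]=[CH:9][CH2:3][C@:2](C)([N+](=O)[O-])[CH2:1]1`: C3-C2 forms and C5-C1 forms, and C1 stands between the methoxy carbon and the nitro carbon in the new ring. Either way a six-membered ring closes in the same step. C9-C7 rises to a double bond, C3-C9 and C7-C5 each drop to a single bond, and C1-C2 drops to a single bond.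

Each pairing then goes by two names, endo and exo, and the two products of a pairing differ in the drawn configuration at C2. The ortho pairing gives `CO[C@H]1C=CCC[C@]1(C)[N+](=O)[O-]` on the exo path and `CO[C@H]1C=CCC[C@@]1(C)[N+](=O)[O-]` on the endo path. The meta pairing gives `CO[C@H]1C=CC[C@](C)([N+](=O)[O-])C1` on the exo path and `CO[C@H]1C=CC[C@@](C)([N+](=O)[O-])C1` on the endo path.

That makes four paths from the same two molecules, and I have three questions for them. How far has each new bond come at the transition state? How high is each barrier? What sets the ortho transition states apart from the meta ones?

Bond changes come next, and a word on the scale is needed: the charges are IAO charges and the bond orders are of Wiberg's kind, in the IAO basis, at B3LYP-D3(BJ)/def2-SVP. Begin with the ortho pairing. C3-C1 has made 46% of its change in bond order at the transition state of the exo ortho path, and C5-C2 has made 13% of its change in bond order. Now the endo path of that pairing, with the same two new bonds. C3-C1 has made 48% of its change in bond order at the transition state of the endo ortho path, and C5-C2 has made 14% of its change in bond order. The meta pairing has C3-C2 and C5-C1 as its new bonds. C3-C2 has made 29% of its change in bond order at the transition state of the exo meta path, and C5-C1 has made 39% of its change in bond order. Its endo path comes next. C3-C2 has made 32% of its change in bond order at the transition state of the endo meta path, and C5-C1 has made 40% of its change in bond order.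

A chemist planning this reaction wants the heights of these four points. For those heights, energies are given in electronic energy at ωB97M-V/def2-TZVP//B3LYP-D3(BJ)/def2-SVP in the gas phase, unless something else is named, and a barrier is counted from the separated molecules. In rising order of the barrier in electronic energy above the separated molecules at ωB97M-V/def2-TZVP//B3LYP-D3(BJ)/def2-SVP in the gas phase: the endo ortho path, 13.0 kcal/mol, and the exo ortho path, 13.6 kcal/mol, about the same; the endo meta path, 18.5 kcal/mol, and the exo meta path, 18.6 kcal/mol, about the same.

Back to the opening question, and to endo against exo inside the ortho pairing: the barrier in electronic energy above the separated molecules at ωB97M-V/def2-TZVP//B3LYP-D3(BJ)/def2-SVP in the gas phase of the exo ortho path and that of the endo ortho path lie 0.6 kcal/mol apart, which counts as about the same. The endo ortho path and the exo ortho path lie too close to name a winner. Between the two pairings, take the endo ortho path as the mark. The barrier in electronic energy above the separated molecules at ωB97M-V/def2-TZVP//B3LYP-D3(BJ)/def2-SVP in the gas phase of the endo ortho path lies 5.5 kcal/mol below that of the endo meta path. The barrier in electronic energy above the separated molecules at ωB97M-V/def2-TZVP//B3LYP-D3(BJ)/def2-SVP in the gas phase of the exo meta path lies 5.6 kcal/mol above that of the endo ortho path. The spread over the four paths comes to a range of 5.6 kcal/mol between the lowest and the highest value of the barrier in electronic energy above the separated molecules at ωB97M-V/def2-TZVP//B3LYP-D3(BJ)/def2-SVP in the gas phase in the series.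

What do the transition states themselves look like? In the calculation, the transition state is early in all four paths. Inside the ortho pairing, which new bond has come further? At the transition state of the exo ortho path, C5-C2 is less advanced than C3-C1. At the transition state of the endo ortho path, C3-C1 is further along than C5-C2.

Where does the charge stand on the two alkene carbons, path by path? The exo ortho path has -0.24 e on C1 at the transition state of the exo ortho path and 0.01 e on C2. The endo ortho path has -0.24 e on C1 at the transition state of the endo ortho path and 0.01 e on C2. The exo meta path has -0.28 e on C1 at the transition state of the exo meta path and 0.05 e on C2. The endo meta path has -0.29 e on C1 at the transition state of the endo meta path and 0.05 e on C2.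

And the ring itself, once closed? In rising order of the reaction energy in electronic energy between the separate, relaxed molecules of the two sides at ωB97M-V/def2-TZVP//B3LYP-D3(BJ)/def2-SVP in the gas phase: the exo meta path, -44.4 kcal/mol, and the endo meta path, -44.1 kcal/mol, and the endo ortho path, -44.0 kcal/mol, and the exo ortho path, -44.0 kcal/mol, about the same.

A second set of barriers comes with the geometries. The exo ortho path has a 4.0 kcal/mol barrier in electronic energy above the separated molecules at B3LYP-D3(BJ)/def2-SVP in the gas phase on the exo ortho path. The endo ortho path has a 4.0 kcal/mol barrier in electronic energy above the separated molecules at B3LYP-D3(BJ)/def2-SVP in the gas phase on the endo ortho path. The exo meta path has an 11.7 kcal/mol barrier in electronic energy above the separated molecules at B3LYP-D3(BJ)/def2-SVP in the gas phase on the exo meta path. The endo meta path has an 11.8 kcal/mol barrier in electronic energy above the separated molecules at B3LYP-D3(BJ)/def2-SVP in the gas phase on the endo meta path.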